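`C[C@H:1]1[C:3](=O)[O:6][CH2:9][CH:2]=[C:8]1F>>C/[CH:1]=[C:8](\F)[CH:2]=[CH2:9].O=[C:3]=[O:6]`

`C[C@H:1]1[C:3](=O)[O:6][CH2:9][CH:2]=[C:8]1C(F)(F)F>>C/[CH:1]=[C:8](\C(F)(F)F)[CH:2]=[CH2:9].O=[C:3]=[O:6]`

The two reactions drawn here belong to one class: read from left to right, each is a retro-hetero-Diels-Alder loss of carbon dioxide from a 3,6-dihydro-2-pyranone to a diene.

One change separates the two structures: the fluoro member has a fluorine atom on C8, and the trifluoromethyl member has a trifluoromethyl group on that carbon. Each reactant is a six-membered cyclic ester with one carbon-carbon double bond in the ring. Walking round it: C1 carries the methyl group and a hydrogen, C3 is the carbonyl carbon, O6 is the ring oxygen, C9 is a methylene, C2 is the alkene carbon bonded to C9, and C8 is the other alkene carbon, bonded back to C1. For both members, two bonds break, C1-C3 and C9-O6, and no bond forms between atoms that were unconnected. In the drawing, C1-C8 rises to a double bond, C2-C9 rises to a double bond, O6-C3 rises to a double bond, and C8-C2 drops to a single bond. The varied group sits on C8, an atom in neither breaking bond. C8 is directly next to C1, one end of C1-C3, and it is an end of both C1-C8 and C8-C2. The products are carbon dioxide, made of C3, O6 and the carbonyl oxygen, and an open-chain diene running from C1, with its methyl group, through C8 and C2 to C9, with the varied group on C8.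

No lower barrier is named where the two lie within 1.0 kcal/mol; the level B3LYP-D3(BJ)/def2-SVP and the gas phase hold for every barrier here; no structure is optimised anew for the other kind of energy: geometries and harmonic frequencies are those of B3LYP-D3(BJ)/def2-SVP; the zero of both barriers is the reactant at its lowest located minimum; the free energies are for 298.15 K, each molecule taken as an ideal gas at 1 atm.

In electronic energy, the fluoro member has a barrier of 35.6 kcal/mol and the trifluoromethyl member one of 42.1 kcal/mol: the two lie 6.5 kcal/mol apart, and the fluoro member has the lower barrier.

The fluoro member's barrier stands at 33.7 kcal/mol and the trifluoromethyl member's at 40.0 kcal/mol in free energy; the fluoro member's is the lower by 6.3 kcal/mol.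

Going from electronic energy to free energy, the barrier of the fluoro member moves by -1.9 kcal/mol, that of the trifluoromethyl member by -2.1 kcal/mol: the gap (the trifluoromethyl member's barrier less the fluoro member's) goes from +6.5 kcal/mol to +6.3 kcal/mol and so moves by 0.2 kcal/mol.

Across 387 counted pairs of 306 reactions in this class, a gap moves by 0.5 kcal/mol in the median where a barrier moves by 2.1 kcal/mol (sizes alone), and by 1.1 kcal/mol or less in eight pairs of ten; where the gap is called in electronic energy, in 267 pairs, the order holds in free energy in 242, turns in 1 and is too close to call in 24; the count holds this pair too.

When a further pair of the class is taken up, the gap in electronic energy stands for the gap in free energy, give or take 1.1 kcal/mol in eight cases of ten; the barriers themselves move at least twice as far: 2.1 kcal/mol in the median against 0.5 kcal/mol; none of these numbers says how accurate the harmonic treatment is.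

Here the gap moves by 0.2 kcal/mol and so lies within the 1.1 kcal/mol that eight of ten keep; the order of the two holds, with the fluoro member the lower in electronic energy as in free energy.

How often such an estimate holds was counted on some computed cases of the class; for further cases it may hold less often.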